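In `C/[N:5]=[N+:3](\C)[N-:8]C(=O)C(F)(F)F.C[CH:6]=[CH2:9]>>C[N:5]1[N:3](C)[N:8](C(=O)C(F)(F)F)[C@@H:6](C)[CH2:9]1`, the bonds to be made are N5-C9 and N8-C6, and no bond is drawn as breaking. As drawn, from left to right, this step is a 1,3-dipolar cycloaddition of an azimine to an alkene. The azimine is an open chain of three nitrogen atoms. N5, at one end, carries a methyl group and is joined to N3 by a double bond. N3, the middle atom, carries the formal positive charge and a second methyl group. N8, at the other end, carries the formal negative charge and a trifluoroacetyl group, bound through its carbonyl carbon. The alkene is propene: C6 is its substituted carbon, with a methyl group and one hydrogen, and C9 is its methylene end. The new bond N5-C9 joins the methylated end of the chain to the methylene end, and the new bond N8-C6 joins the acylated end to the substituted carbon. N5-N3 drops to a single bond, and C9-C6 drops to a single bond. The product is a saturated five-membered ring without formal charges, and C6 is now a stereocentre. In this class two molecules meet at the saddle point; its barriers here are measured from the separated molecules, at B3LYP-D3(BJ)/def2-SVP, gas phase, on that level's own geometries and harmonic frequencies. To the electronic barrier is added the change in zero-point energy, the energy that a molecule's vibrations keep even at absolute zero. This step has an electronic barrier of 4.5 kcal/mol; with zero-point energy it stands at 6.4 kcal/mol: a correction of +1.9 kcal/mol. Four in five of 198 counted steps of the class show a correction from +1.2 kcal/mol to +2.0 kcal/mol, median +1.6 kcal/mol; this step's correction lies inside that range. With 1.6 kcal/mol added, the electronic barrier met the barrier with zero-point energy within 0.4 kcal/mol in at least four of five counted steps; the same serves for a further step of the class. 4.5 kcal/mol plus 1.6 kcal/mol makes 6.1 kcal/mol; computed: 6.4 kcal/mol; the gap, 0.3 kcal/mol, lies inside the margin.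

How often such an estimate holds was counted on some computed cases of the class; for further cases it may hold less often.

On the same geometries the more reliable ωB97M-V/def2-TZVP gives this step an electronic barrier of 12.6 kcal/mol.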